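The bonds at stake in `F[C:11]1=[CH:4][CH2:6][CH2:9][CH:3]=[CH:7]1.[CH2:1]=[CH2:13]>>F[c:11]1[cH:4][cH:6][cH:9][cH:3][cH:7]1.[CH3:1][CH3:13]` are H6-C1 and H9-C13, which form, and H6-C6 and C9-H9, which break. The step drawn here, read from left to right, is a transfer of two hydrogens from a dihydroarene to an alkene, drawn as one step. Partner A is `F[C:11]1=[CH:4][CH2:6][CH2:9][CH:3]=[CH:7]1`, which bears C6, C3, C4, H9, H6, C7, C9 and C11, and partner B is `[CH2:1]=[CH2:13]`, which bears C1 and C13.

Read off the drawing, partner A is a six-membered ring in which C6 and C9, the two carbons that each surrender a hydrogen, are directly bonded. C6 is joined to C4 and C9 to C3, and both of these neighbours carry a ring double bond: C4 to C11, and C3 to C7. The fluorine stands on C11, an atom that neither gives nor receives a hydrogen. In partner B, the double bond C1-C13 drops to a single bond, as each of its carbons receives one hydrogen: H6 goes to C1 and H9 goes to C13.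

Four bonds to hydrogen are involved, and that raises several questions. Do the two hydrogens travel in one stage, or one after the other? If they travel in one stage, is either transfer further along at the saddle point? Where does that point lie between the two ends of the path?

The path has a single stage, and its saddle point has a single imaginary frequency of 1438i cm-1. This structure has lengths of 1.47 Å for H6-C1 and 1.46 Å for H9-C13 and 1.29 Å for H6-C6 and 1.30 Å for C9-H9 at the transition state. Along the path H9-C13 and H6-C1 change together, and along the path C9-H9 and H6-C6 change together.

To follow how far each bond has come, note that bond orders are Wiberg bond orders in the IAO basis and charges are IAO charges, at B3LYP-D3(BJ)/def2-SVP. The bond order of H6-C1 at the transition state, 0.37, and that of H9-C13, 0.38, are about the same, and the bond order of H6-C6 at the transition state, 0.56, and that of C9-H9, 0.55, are about the same. In partner B the calculation has C1-C13 with a bond order of 1.44 at the transition state, and in partner A C6-C9 with a bond order of 1.13. The four forming and breaking bonds have made 40% of their change in bond order on average, and the step has a synchronicity of 0.98 at the transition state. As for its place between reactant and product, the saddle point is central.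

Which partner gives up electrons on the way to this structure? Partner A has given up 0.09 e of charge at the transition state, and partner B has taken up 0.09 e of charge at the transition state.

The remaining questions concern energy. Unless something else is named, an energy here is an electronic energy at ωB97M-V/def2-TZVP on geometries from B3LYP-D3(BJ)/def2-SVP in the gas phase, and a barrier is counted from the separated molecules. What does it cost to bend each partner into shape? The electronic distortion energy of partner A at B3LYP-D3(BJ)/def2-SVP in the gas phase, 31.8 kcal/mol, is larger than that of partner B, 10.3 kcal/mol. The two distorted partners then meet with an electronic interaction energy of -19.1 kcal/mol between the two distorted partners at the transition state at B3LYP-D3(BJ)/def2-SVP in the gas phase.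

How high is the barrier? The calculation gives a barrier of 34.3 kcal/mol in electronic energy above the separated molecules at ωB97M-V/def2-TZVP//B3LYP-D3(BJ)/def2-SVP in the gas phase. And where does the step end? It closes with a reaction energy in electronic energy between the separate, relaxed molecules of the two sides at ωB97M-V/def2-TZVP//B3LYP-D3(BJ)/def2-SVP in the gas phase that comes to -40.4 kcal/mol.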